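The forecaster in this case could see the drawn structures, the bonds that change, the level and the medium, and it could see no number of the calculation. The reaction as drawn is `C[C:6]1=[C:7](C(F)(F)F)[CH2:3][N:1]=[N:8][CH2:4]1>>C[C:6]([C:7](C(F)(F)F)=[CH2:3])=[CH2:4].[N:1]#[N:8]`. The step drawn here, read from left to right, is a retro-Diels-Alder loss of dinitrogen from a 3,6-dihydropyridazine to a diene.

The structures themselves settle a good deal. The six-membered ring holds C3, N1, N8, C4, C6 and C7. The methyl group stands on C6 and the trifluoromethyl group on C7, and neither group sits on C3 or C4. C3-N1 and C4-N8 break, and N1 and N8 leave the ring as dinitrogen. C3-C7 and C6-C4 rise to double bonds, while C7-C6 drops to a single bond.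

The forecaster expected the driving force to lie in the new nitrogen-nitrogen triple bond and in the conjugation of the diene. It reasoned that a product side so strongly stabilized should bring the transition state early along the path. Both breaking bonds should then be stretched only moderately, and the nitrogen-nitrogen bond should be only partly shortened. The forecaster thought that substituents on the central carbons would tune the step and would not dominate it. It reasoned that the methyl group on C6 would slightly favour the scission of C4-N8; it reasoned that the trifluoromethyl group on C7 would make C3 a little reluctant to release its nitrogen. C4-N8 should therefore be a little longer than C3-N1 at the transition state. The forecaster judged that the conjugated diene would ease the climb; it judged that a real bond-breaking step would still demand thermal energy.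

In the calculation the path has a single stage, with a single imaginary frequency of 530i cm-1. The geometry comes next. C3 is bonded to C7, which bears the trifluoromethyl group. The computed path runs from C3-N1 at 1.50 Å at the reactant end of the path to C3-N1 at 1.78 Å at the transition state. The forecast of 2.04 Å for C3-N1 was 0.26 Å too long. On the other side, C4 is bonded to C6, which bears the methyl group. Here the path runs from C4-N8 at 1.50 Å at the reactant end of the path to C4-N8 at 1.88 Å at the transition state. The forecast of 2.09 Å for C4-N8 was 0.21 Å too long. C3-N1 at the transition state, 1.78 Å, is shorter than C4-N8, 1.88 Å.

The energies are the next question. The level is ωB97M-V/def2-TZVP//B3LYP-D3(BJ)/def2-SVP in the gas phase and the energies are given in electronic energy, unless something else is named; a barrier is counted from the minimum at the reactant end of the path. The computed balance of the step is a reaction energy of -36.0 kcal/mol in electronic energy between the minima at the two ends of the path at ωB97M-V/def2-TZVP//B3LYP-D3(BJ)/def2-SVP in the gas phase. The climb comes out as a 13.5 kcal/mol barrier in electronic energy above the minimum at the reactant end of the path at ωB97M-V/def2-TZVP//B3LYP-D3(BJ)/def2-SVP in the gas phase. The blind forecast of 27.0 kcal/mol for the barrier in electronic energy above the minimum at the reactant end of the path at ωB97M-V/def2-TZVP//B3LYP-D3(BJ)/def2-SVP in the gas phase was 13.5 kcal/mol too high.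

What remains is the electronic look of the saddle point. The bond orders are of Wiberg's kind, in the IAO basis and the charges are IAO charges, at B3LYP-D3(BJ)/def2-SVP. The two breaking bonds show a bond order of 0.61 for C3-N1 at the transition state and a bond order of 0.55 for C4-N8. In the carbon chain the calculation has a bond order of 1.26 for C3-C7, a bond order of 1.30 for C6-C4 and a bond order of 1.47 for C7-C6. The nitrogen pair stands at a bond order of 2.36 for N8-N1. The charge on N1 runs from a charge of -0.09 e on N1 at the reactant end of the path to a charge of -0.05 e on N1 at the transition state. How far have the breaking bonds come? C3-N1 stands at 36% of its change in bond order, and C4-N8 stands at 42% of its change in bond order. The two breaking bonds have made 39% of their change in bond order on average. The blind forecast that the transition state would be early holds: the transition state is early.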